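What does this azide do with this alkyne, atom by atom, and how high is the barrier of the step?

Look at the groups on the reacting atoms in the drawing: `Fc1ccc([N:6]=[N+:9]=[N-:3])cc1.CS[C:1]#[CH:8]>>CS[c:1]1[n:3][n:9][n:6](-c2ccc(F)cc2)[cH:8]1`. As drawn, from left to right, this step is a 1,3-dipolar cycloaddition of an azide to an alkyne.

The azide is `[N-:3]=[N+:9]=[N:6]c1ccc(F)cc1`, a chain of three nitrogens. N6 is the end of that chain bonded to a ring carbon of a phenyl group, and that phenyl group carries a fluorine para to the nitrogen. N9 stands in the middle with a formal positive charge, and N3 is the other end of the chain, with a formal negative charge. The alkyne is `[CH:8]#[C:1]SC`, with a triple bond between C1 and C8. C1 bears a methylthio group through its sulfur, and C8 bears a hydrogen. Two bonds form: N6-C8 and N3-C1. The product is `CS[c:1]1[cH:8][n:6](-c2ccc(F)cc2)[n:9][n:3]1`, a triazole whose five-membered ring runs C1, N3, N9, N6, C8. The fluorophenyl group and the methylthio group stand on ring atoms with C8 between them.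

Barriers are told in electronic energy, at B3LYP-D3(BJ)/def2-SVP; nothing was optimised in a solvent model: the gas-phase geometries are kept, and the energy in such a model is computed on them as they are; each barrier stands above the separated molecules. This step has a barrier of 14.5 kcal/mol in a conductor-like polarizable continuum model of acetonitrile and one of 13.1 kcal/mol in the SMD (solvation model based on density) continuum model of acetonitrile, and the shift is -1.4 kcal/mol. Among the steps counted for the class, 465 in all, the shifts centre on a median of -1.1 kcal/mol, with eight of ten inside -1.3 kcal/mol to -0.8 kcal/mol; this step is one of the counted; it lies below that span. As for a further step of this class, take 1.1 kcal/mol off its barrier in the conductor-like model of acetonitrile to estimate the one in the SMD model of acetonitrile; the margin on that is 0.3 kcal/mol, the farthest that the span runs from its median; that margin is on the change of model alone. This step's barrier by the rule is 14.5 kcal/mol less 1.1 kcal/mol, which is 13.4 kcal/mol; the barrier computed in the SMD model of acetonitrile is 13.1 kcal/mol, a distance of 0.3 kcal/mol, inside the margin; the barrier in the conductor-like model of acetonitrile, left as it is, lies 1.4 kcal/mol from the value computed in the SMD model of acetonitrile; a step past the span's end nearer the median may still be inside the margin, which goes by the longer side.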